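In `CO[C:8]1=[CH:2][CH2:3][O:1][S@:9](=O)[CH2:6]1>>CO[C:8]([CH:2]=[CH2:3])=[CH2:6].O=[S:9]=[O:1]`, a methoxy group sits on C8 of the six-membered ring on the left, and an oxygen outside the ring is doubly bonded to S9.

The step drawn here, read from left to right, is a retro-hetero-Diels-Alder loss of sulfur dioxide from a sultine to a diene.

The ring runs C8, C2, C3, O1, S9, C6, and its one double bond joins C8 to C2. C2 bears one hydrogen, C3 and C6 are methylene carbons, and S9 is a stereocentre. Two bonds break: C6-S9 breaks and C3-O1 breaks. C6-C8 rises to a double bond and C2-C3 rises to a double bond, while C8-C2 drops to a single bond. This gives the open-chain diene `[CH2:3]=[CH:2][C:8](=[CH2:6])OC`, with methylene ends at C6 and C3. O1-S9 rises to a double bond, and S9 departs bearing two oxygens as `O=S=O`.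

B3LYP-D3(BJ)/def2-SVP, gas phase, for energies, geometries and harmonic frequencies alike; in this class one molecule passes through the saddle point, and both barriers count from the reactant at its lowest located minimum. No vibration is ever at rest; what all of them keep at absolute zero is the zero-point energy, and its change enters the barrier. This step's barrier goes from 17.9 kcal/mol in electronic energy to 16.3 kcal/mol with zero-point energy: by -1.6 kcal/mol. -1.7 kcal/mol is the median correction over 324 of the class's steps, and -1.9 kcal/mol to -1.5 kcal/mol holds four in five of them; the step told here lies inside that range. To estimate a further step of this class, take 1.7 kcal/mol off its electronic barrier and expect to be within 0.2 kcal/mol, as for at least four in five counted steps. The rule's answer for this step is 16.2 kcal/mol, the calculated barrier 16.3 kcal/mol; they part by 0.1 kcal/mol: inside the margin.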